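`Br[C:1]([CH:8]=[CH2:3])=[CH2:6].CC[CH:5]=[O:9]>>CC[C@H:5]1[CH2:6][C:1](Br)=[CH:8][CH2:3][O:9]1` Of the atoms that join in this ring closure, is it the carbonyl carbon of the aldehyde whose charge turns negative by the greatest amount on the way to the transition state?

As drawn, a brominated butadiene meets propanal, and a six-membered ring holding one oxygen atom results. The bonds C6-C5 and C3-O9 form. In the names used below, partner A is `[CH2:3]=[CH:8][C:1](=[CH2:6])Br`, which bears C1, C3, C6 and C8, and partner B is `CC[CH:5]=[O:9]`, which bears C5 and O9. In the calculation, the reactant end of the path is one complex in which the two partners lie side by side.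

In e, and in the order reactant end of the path, transition state, product end, the labelled atoms bear these IAO charges, at B3LYP-D3(BJ)/def2-SVP: C6 -0.29, -0.30, -0.26; C1 -0.03, 0.00, -0.05; C8 -0.14, -0.18, -0.18; C3 -0.27, -0.12, -0.03; C5 0.28, 0.17, 0.11; O9 -0.39, -0.44, -0.40. C5 is the carbonyl carbon of the aldehyde, bonded to the ethyl group and to O9, and among the labelled atoms C5 has become more negative by 0.11 e on the way to the transition state, more than any other. C3 is the terminal methylene carbon of the unsubstituted vinyl group, the carbon that bonds to the oxygen atom, and among the labelled atoms C3 has become more positive by 0.15 e on the way to the transition state, more than any other.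

The Wiberg bond orders (IAO basis, at B3LYP-D3(BJ)/def2-SVP) of the bonds that change, again at the reactant end of the path, the transition state and the product end: C6-C5 0.00, 0.45, 0.98; C3-O9 0.01, 0.35, 0.98; C1-C8 1.08, 1.38, 1.87; C6-C1 1.89, 1.42, 1.03; C8-C3 1.91, 1.48, 1.00; C5-O9 1.92, 1.45, 0.95. For the bonds C6-C5 and C3-O9, which close the six-atom exo ring of reacting atoms, the bonds that form or break have come about equally far at the transition state: between 35% and 46% of their change in bond order. As for the bending of the carbon skeleton of each molecule, to reach its shape at the transition state partner A needs 25.4 kcal/mol of electronic energy and partner B 14.9 kcal/mol at B3LYP-D3(BJ)/def2-SVP in the gas phase: the larger part of the distortion is partner A's. Against this cost the computed wavefunction sets an electronic interaction energy of -18.1 kcal/mol between the two distorted partners at the transition state at B3LYP-D3(BJ)/def2-SVP in the gas phase. Added up over the changing bonds that end at one atom, the Wiberg orders at the reactant end of the path, at the transition state and at the product end come to: C5 (C6-C5 and C5-O9): 1.92, 1.90, 1.93, the same within 0.10 at all three; C3 (C3-O9 and C8-C3): 1.92, 1.83, 1.98, at the transition state neither lowest nor highest by as much as 0.10.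

For the closure of the oxygen-containing ring the calculation arrives at a barrier in electronic energy above the separated molecules at ωB97M-V/def2-TZVP//B3LYP-D3(BJ)/def2-SVP in the gas phase that comes to 27.1 kcal/mol.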